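Study notes on one step. The forecaster could see the structures, which bonds change, the level and medium, and what was being asked. It could see no number from the calculation.

The step as drawn: `CC(=O)c1ccc(/[CH:1]=[CH:7]\[O:8][CH2:9][CH:5]=[CH2:4])cc1>>CC(=O)c1ccc([C@@H:1]([CH2:4][CH:5]=[CH2:9])[CH:7]=[O:8])cc1`.

The step drawn here, read from left to right, is a Claisen-type [3,3]-sigmatropic rearrangement of an allyl vinyl or allyl aryl ether, sulfide or amine.

Reading the drawing along the chain: C1 carries the aryl ring with its para acetyl group and is double-bonded to C7. C7 carries O8, O8 is joined to C9, and C9 leads through C5 to the terminal alkene carbon C4. In the drawn change, C1-C4 forms and O8-C9 breaks. C7-O8 rises to a double bond and C1-C7 drops to a single bond. On the allyl side, C5-C4 drops to a single bond and C9-C5 rises to a double bond. The product has an aldehyde at C7, and C1 becomes a stereocentre bearing the aryl ring and the allyl chain.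

The forecaster reasoned that the aryl group on C1 would stabilise partial radical or charge character there as the ring loosens. That should lower the barrier somewhat against the bare parent, and it should also extend the forming C1-C4 bond somewhat. The para acetyl group should add mildly to that stabilisation. The forecaster argued that the cis enol ether would force the aryl group into a pseudoaxial position and cost some energy. The forecaster concluded that the balance would leave the barrier somewhat under that of a plain allyl vinyl ether. The forecaster expected O8-C9 to be clearly stretched past a normal single bond and still unbroken. The forecaster reasoned that the new carbonyl double bond would supply a large driving force. A transition state with that driving force should not be late, and both bonds should stand roughly midway between their reactant and product values. The forecaster concluded that the transition state would be central.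

Now the calculation. Barriers are counted from the reactant at its lowest located minimum; unless something else is named they are given in electronic energy, in the gas phase, at ωB97M-V/def2-TZVP//B3LYP-D3(BJ)/def2-SVP.

The climb comes out as a barrier in electronic energy above the reactant at its lowest located minimum at ωB97M-V/def2-TZVP//B3LYP-D3(BJ)/def2-SVP in the gas phase that comes to 31.4 kcal/mol.

The blind forecast of 27.0 kcal/mol for the barrier in electronic energy above the reactant at its lowest located minimum at ωB97M-V/def2-TZVP//B3LYP-D3(BJ)/def2-SVP in the gas phase lies 4.4 kcal/mol under the calculated value.

The whole step comes with a -15.5 kcal/mol reaction energy in electronic energy between the separate, relaxed molecules of the two sides at ωB97M-V/def2-TZVP//B3LYP-D3(BJ)/def2-SVP in the gas phase.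

Next, the geometry, starting with the ether bond. The path opens with O8-C9 at 1.43 Å at the reactant end of the path, and the saddle point has O8-C9 at 2.01 Å at the transition state.

The forecast of 1.95 Å for O8-C9 is 0.06 Å shorter than the calculated value and counts as a hit.

The new carbon-carbon bond comes next. The path closes with C1-C4 at 1.56 Å at the product end of the path, and the saddle point has C1-C4 at 2.47 Å at the transition state.

The forecast of 2.30 Å for C1-C4 is 0.17 Å shorter than the calculated value.

Then the electronic side of the saddle point, where by bond order is meant the Wiberg bond order in the IAO basis, by charge the IAO charge, at B3LYP-D3(BJ)/def2-SVP. The two bonds being made and broken show a C1-C4 bond order of 0.25 at the transition state and an O8-C9 bond order of 0.37. On the vinyl ether side the optimised structure has a C7-O8 bond order of 1.44 and a C1-C7 bond order of 1.43. On the allyl side it has a C9-C5 bond order of 1.41 and a C5-C4 bond order of 1.55.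

For the atoms of the breaking bond, O8 opens with -0.32 e on O8 at the reactant end of the path and reaches -0.43 e on O8 at the transition state. C9 pairs -0.04 e on C9 at the reactant end of the path with -0.13 e on C9 at the transition state.

That leaves the question of how far along the saddle point stands. C1-C4 has covered 26% of the way to its product bond order, and O8-C9 has covered 60% of the way to its product bond order. C1-C4 thus falls short of the roughly midway position that the forecaster expected for both bonds. At the transition state, C1-C4 is less advanced than O8-C9. On average the two forming and breaking bonds stand at 43% of their change in bond order at the transition state. Along the path the bonds change in one stage.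

The blind forecast that the transition state would be central holds: the transition state is central.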